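`O=C(c1cccc([C:5]#[N+:2][S-:4])c1)C(F)(F)F.[CH:8]#[CH:7]`

A benzene ring sits on C5, the carbon end of the nitrile sulfide unit, in the reaction `O=C(c1cccc([C:5]#[N+:2][S-:4])c1)C(F)(F)F.[CH:8]#[CH:7]>>O=C(c1cccc(-[c:5]2[n:2][s:4][cH:7][cH:8]2)c1)C(F)(F)F`. As drawn, from left to right, this step is a 1,3-dipolar cycloaddition of a nitrile sulfide to an alkyne. In `O=C(c1cccc([C:5]#[N+:2][S-:4])c1)C(F)(F)F` the chain of C5, N2 and S4 is drawn with a triple bond from C5 to N2 and a single bond from N2 to S4; N2 carries the formal positive charge and S4 the formal negative charge. C5 bears the benzene ring and no hydrogen, and S4 is bonded to N2 alone, so the chain has its one substituent at the carbon end. On the benzene ring, meta to the carbon that holds C5, stands a ketone carbonyl group whose carbon also carries a trifluoromethyl group. The second molecule, `[CH:8]#[CH:7]`, is acetylene: C7 and C8 are joined by a triple bond, and each bears one hydrogen and no other substituent. Two bonds form. C5-C8 joins the carbon end of the chain to one alkyne carbon, and S4-C7 joins the sulfur end to the other. C5-N2 and C8-C7 each lose their triple-bond order. No bond breaks as drawn, and every atom of both molecules stands in the product. The new ring in `O=C(c1cccc(-[c:5]2[cH:8][cH:7][s:4][n:2]2)c1)C(F)(F)F` is a five-membered isothiazole ring, drawn with no formal charges; in it C5 bears the benzene ring, and C7 and C8 each keep their hydrogen. In this class two molecules meet at the saddle point; level, geometries and harmonic frequencies: B3LYP-D3(BJ)/def2-SVP, gas phase; both barriers count from the separated molecules. Added here is the change in zero-point energy, the energy that a molecule's vibrations keep even at absolute zero. In electronic energy 5.5 kcal/mol, with zero-point energy 6.2 kcal/mol: this reaction's correction comes to +0.7 kcal/mol. Over 337 counted reactions of the class: a median of +0.5 kcal/mol, +0.3 kcal/mol to +0.8 kcal/mol for four in five. Among these reactions a correction of +0.5 kcal/mol brought the electronic barrier to the one with zero-point energy, within a margin of 0.3 kcal/mol, in at least four cases in five. For this reaction the sum is 6.0 kcal/mol, the computed barrier 6.2 kcal/mol: a gap of 0.2 kcal/mol, inside the margin.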